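Which bonds have to be made and changed in `C[C:1](O)=[O:6].N[C:8](N)=[NH:9]>>C[C@:1]1(O)[O:6][C:8](N)(N)[NH:9]1`, and what barrier does that step have?

The bonds to be made are C1-N9 and O6-C8, while C1-O6 drops to a single bond and C8-N9 drops to a single bond. A carbon-nitrogen bond forms, a carbon-oxygen bond forms, a carbon-nitrogen double bond becomes a single bond and a carbon-oxygen double bond becomes a single bond: this step and the other members of its class, steps that start from two molecules, taken from a public data set and computed anew, share this pattern of bonds. The class takes in which changing bonds share an atom and leaves out all else in a structure; in size the members go up to 9 non-hydrogen atoms.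

One molecule is acetic acid, `C[C:1](=[O:6])O`. Its carbon C1 carries a methyl group and a hydroxyl group beside the double bond to O6. Of its two oxygens, the labelled one is O6, the doubly bonded one. The other molecule is guanidine, `[NH:9]=[C:8](N)N`. Its carbon C8 carries two amino groups beside the double bond to N9. Of its three nitrogens, the labelled one is N9, which is doubly bonded and carries one hydrogen. Both molecules are drawn neutral, with no formal charge on any atom. At the saddle point the reacting atoms C1, O6, C8 and N9 form a ring of four atoms.

The product, `C[C@@:1]1(O)[NH:9][C:8](N)(N)[O:6]1`, is drawn with a new four-membered ring in which O6 and N9 each link C1 to C8. C1 now bears the methyl group, the hydroxyl group, O6 and N9, and is drawn as a stereocentre. C8 bears two amino groups, O6 and N9, and N9 bears one hydrogen and both ring carbons.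

Both barriers count from the separated molecules, at B3LYP-D3(BJ)/def2-SVP in the gas phase, with geometries and harmonic frequencies of that level; in this class two molecules meet at the saddle point. Vibrations keep half a quantum each even at absolute zero: the zero-point energy; its change on the way to the saddle point goes into the barrier. +1.3 kcal/mol: that is the correction of this step, whose barrier is 28.0 kcal/mol in electronic energy and 29.3 kcal/mol with zero-point energy. 46 steps counted for the class: a median correction of +1.6 kcal/mol, four in five between +0.9 kcal/mol and +2.3 kcal/mol; this step's correction lies inside that range. On a further step of the class add 1.6 kcal/mol to the electronic barrier and keep a margin of 0.7 kcal/mol: that held in at least four of five counted steps. Here: 29.6 kcal/mol by the sum, 29.3 kcal/mol by the calculation: 0.3 kcal/mol apart, inside the margin.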